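The forecaster could see the structures, the bonds that change, the level and the medium, and it could see no number from the calculation. The step as drawn is `CC(C)/[CH:2]=[N+:7](/C)[CH2-:3].OC[C:8]#[CH:1]>>CC(C)[C@@H:2]1[N:7](C)[CH2:3][CH:1]=[C:8]1CO`. The step drawn here, read from left to right, is a 1,3-dipolar cycloaddition of an azomethine ylide to an alkyne. Partner A is `[CH2-:3]/[N+:7](C)=[CH:2]\C(C)C`, which bears C2, C3 and N7, and partner B is `[CH:1]#[C:8]CO`, which bears C1 and C8.

Partner A is drawn with a formal positive charge on N7 and a formal negative charge on C3. N7 also carries a methyl group. C2 is joined to N7 by a double bond and carries the isopropyl group, and C3 is a methylene end. In partner B, C1 is the terminal carbon of the triple bond and C8 carries the hydroxymethyl group. The bonds C2-C8 and C3-C1 form, C2-N7 drops to a single bond, and the product is a five-membered ring of C2, N7, C3, C1 and C8 with a double bond between C1 and C8. No formal charge remains on N7 or C3 in the product. The isopropyl group on C2 and the hydroxymethyl group on C8 end up on neighbouring ring atoms.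

The forecaster reasoned that the two ends of partner A differed. C3 would be the most electron-rich and least shielded site, and C2 would be shielded by its isopropyl group. Joining C3 to C1 would pair the least shielded ends, while joining C2 to C8 would gather the two substituted carbons into one bond. The forecaster expected the price of that meeting to be postponed past the saddle point. It therefore expected C3-C1 to be clearly shorter at the saddle point and C2-C8 to be longer.

The forecaster judged the ylide to be highly reactive. It also reasoned that the alkyne lacked an electron-withdrawing group. The frontier-orbital gap should therefore be moderate rather than small. The forecaster assumed that the loss of translational and rotational freedom was paid in forming the complex. It inferred a value for the barrier above the complex from these points. Two strong new sigma bonds should make the step strongly exothermic. The forecaster concluded that the transition state would come early with both forming bonds still long.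

The barrier comes first. What follows is free energy (harmonic, 1 M) at ωB97M-V/def2-TZVP on geometries from B3LYP-D3(BJ)/def2-SVP in the gas phase, with each barrier counted from the complex of the two partners, wherever nothing else is named. In the calculation the step has a barrier that comes to 7.3 kcal/mol in free energy (harmonic, 1 M) above the complex of the two partners at ωB97M-V/def2-TZVP//B3LYP-D3(BJ)/def2-SVP in the gas phase. The blind forecast of 14.0 kcal/mol for the barrier in free energy (harmonic, 1 M) above the complex of the two partners at ωB97M-V/def2-TZVP//B3LYP-D3(BJ)/def2-SVP in the gas phase came out 6.7 kcal/mol too high. The step as a whole carries a reaction energy of -72.1 kcal/mol in free energy (harmonic, 1 M) between the minima at the two ends of the path at ωB97M-V/def2-TZVP//B3LYP-D3(BJ)/def2-SVP in the gas phase. Along the path the bonds change in one stage.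

The optimised saddle point has C2-C8 at 2.60 Å at the transition state. The forecast of 2.55 Å for C2-C8 came out 0.05 Å too short, which counts as a hit. The same structure has C3-C1 at 2.46 Å. The forecast of 2.25 Å for C3-C1 came out 0.21 Å too short. The ring closes with C2-C8 at 1.53 Å at the product end of the path and C3-C1 at 1.51 Å.

How much does each partner deform on the way to the saddle point? Reaching that shape takes 5.3 kcal/mol of electronic energy to distort partner A into its transition-state shape at B3LYP-D3(BJ)/def2-SVP in the gas phase. Partner B needs 6.2 kcal/mol of electronic energy to distort partner B into its transition-state shape at B3LYP-D3(BJ)/def2-SVP in the gas phase. Between the two partners the calculation finds an electronic interaction energy of -14.8 kcal/mol between the two distorted partners at the transition state at B3LYP-D3(BJ)/def2-SVP in the gas phase.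

By bond order is meant the Wiberg bond order in the IAO basis, by charge the IAO charge, at B3LYP-D3(BJ)/def2-SVP. Where does the charge go? Partner A has given up 0.15 e of charge at the transition state, and partner B has taken up 0.15 e of charge at the transition state. The methylene end of partner A carries -0.40 e on C3 at the reactant end of the path and -0.31 e on C3 at the transition state. The terminal carbon of partner B carries -0.23 e on C1 at the reactant end of the path and -0.26 e on C1 at the transition state.

How far have the bonds come? The bonds of the two partners stand at a bond order of 1.34 for C2-N7, a bond order of 1.33 for C3-N7 and a bond order of 2.63 for C8-C1. The forming bonds carry a bond order of 0.18 for C2-C8 and a bond order of 0.22 for C3-C1. C2-C8 has covered 16% of the way to its product bond order, and C3-C1 has covered 20% of the way to its product bond order. The two forming bonds have made 18% of their change in bond order on average. The blind forecast that the transition state would be early holds: the saddle point is early.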